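The (methoxycarbonyl)methyl member: `COC(=O)C[CH-:4][S@@+:5](C)[C:1](C)(C)[CH3:2]>>COC(=O)C[CH2:4][S:5]C.C[C:1](C)=[CH2:2]`. The cyclopropyl member: `C[S@+:5]([CH-:4]C1CC1)[C:1](C)(C)[CH3:2]>>C[S:5][CH2:4]C1CC1.C[C:1](C)=[CH2:2]`. Each of the two reactions drawn here, read from left to right, is an alpha',beta elimination of a free sulfonium ylide over five centres, the ylide carbon taking the beta hydrogen, giving an alkene and a sulfide.

Same core in both: S5 is the positively charged sulfur, and it carries three groups: a methyl group, a tert-butyl group bound through C1, and the negatively charged carbon C4. C2 is one of the three methyl carbons of the tert-butyl group, and H2 is a hydrogen on C2. The bond changes are shared too: H2-C4 forms, H2-C2 breaks, C1-S5 breaks, and C2-C1 rises to a double bond. Only one thing differs, the group on C4, and C4 is itself an atom that gains a bond. In the (methoxycarbonyl)methyl member, C4 bears a methylene carbon that carries a methyl ester. In the cyclopropyl member, C4 bears a three-membered carbon ring, attached through one ring carbon. Each reaction gives two neutral molecules. One is isobutene in both members, with C1 and C2 as its double-bond carbons. The other is a sulfide in which S5 keeps its methyl group and stays bound to C4, now a carbon with two hydrogens, the former H2 among them. C4 keeps the group that differs: the ester side chain in one sulfide, the ring in the other.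

The numbers compared are electronic energies in the gas phase; both members' barriers are counted from the reactant at its lowest located minimum; at 1.0 kcal/mol or less a gap counts as too close to call; one set of geometries, from B3LYP-D3(BJ)/def2-SVP, serves both levels. The (methoxycarbonyl)methyl member's barrier stands at 10.6 kcal/mol and the cyclopropyl member's at 9.4 kcal/mol at B3LYP/def2-SVP, a gap of 1.2 kcal/mol with the cyclopropyl member as the lower. At B3LYP-D3(BJ)/def2-SVP, the (methoxycarbonyl)methyl member has a barrier of 10.5 kcal/mol and the cyclopropyl member one of 10.0 kcal/mol: the two lie 0.5 kcal/mol apart, too close to call. The barriers move by -0.1 kcal/mol for the (methoxycarbonyl)methyl member and by +0.6 kcal/mol for the cyclopropyl member between B3LYP/def2-SVP and B3LYP-D3(BJ)/def2-SVP: the gap (the cyclopropyl member's barrier less the (methoxycarbonyl)methyl member's) goes from -1.2 kcal/mol to -0.5 kcal/mol and so moves by 0.7 kcal/mol. Among 40 counted pairs that 33 reactions of the class form, the median size of a barrier's move is 0.6 kcal/mol, that of a gap's move 0.4 kcal/mol; 0.8 kcal/mol or less is the move of eight gaps in ten; the order that is called at B3LYP/def2-SVP, in 29 pairs, stands at B3LYP-D3(BJ)/def2-SVP in 21, is turned round in none and is too close to call in 8; this pair is one of those counted. If a further pair of this class is in question, what the gap is at B3LYP/def2-SVP serves as the estimate at B3LYP-D3(BJ)/def2-SVP, and eight of ten stay within 0.8 kcal/mol of that; against a gap's 0.4 kcal/mol, a barrier's own median move is 0.6 kcal/mol: more, but not twice as much; these numbers leave aside how near either level comes to the truth. The gap of this pair moves by 0.7 kcal/mol, which lies within the 0.8 kcal/mol that covers eight cases of ten; and the order that is called at B3LYP/def2-SVP cannot be called at B3LYP-D3(BJ)/def2-SVP.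

How often such an estimate holds was counted on some computed cases of the class; for further cases it may hold less often.

On the same geometries the more reliable ωB97M-V/def2-TZVP gives barriers of 20.8 kcal/mol for the (methoxycarbonyl)methyl member and 20.7 kcal/mol for the cyclopropyl member.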